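Two carbons of `COC(=O)[C@@:8]12[CH:6]=[CH:11][C@@H:2]([C:4](=O)[O:9]1)[CH:7]=[C:3]2C(C)=O` hold the lactone bridge: C2 and C8. C8 bears the methyl ester group and is bonded to O9. C2 bears one hydrogen and is bonded to C4, the carbonyl carbon of the bridge. C3, next to C8, bears the acetyl group, and C7, next to C2, bears one hydrogen. The skeleton is a six-membered carbon ring with two drawn double bonds, spanned by the bridge. C11-C6 and C7-C3 are those two double bonds.

The step as drawn is `COC(=O)[C@@:8]12[CH:6]=[CH:11][C@@H:2]([C:4](=O)[O:9]1)[CH:7]=[C:3]2C(C)=O>>COC(=O)[c:8]1[cH:6][cH:11][cH:2][cH:7][c:3]1C(C)=O.O=[C:4]=[O:9]`.

The step drawn here, read from left to right, is a retro-Diels-Alder loss of carbon dioxide from the bicyclic adduct of a 2-pyrone and an alkyne.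

What must change? Two bonds break, C2-C4 and C8-O9, and both belong to the bridge. The O9-C4 bond rises to a double bond, and C4 and O9 leave as `O=C=O`. The six ring carbons remain as the benzene ring of `COC(=O)[c:8]1[cH:6][cH:11][cH:2][cH:7][c:3]1C(C)=O`, with the ester group and the acetyl group on the neighbouring carbons C8 and C3.

How high is the saddle point on this path? One saddle point can carry several numbers, and the answer begins with a convention. What follows is electronic energy at ωB97M-V/def2-TZVP on geometries from B3LYP-D3(BJ)/def2-SVP in the gas phase wherever nothing else is named, with each barrier counted from the reactant at its lowest located minimum. On that footing, the step has a barrier of 19.4 kcal/mol in electronic energy above the reactant at its lowest located minimum at ωB97M-V/def2-TZVP//B3LYP-D3(BJ)/def2-SVP in the gas phase.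

What do other levels make of the same structures? In the calculation, the barrier in electronic energy above the reactant at its lowest located minimum in the gas phase, always with the saddle point and the minima on both sides as optimised at B3LYP-D3(BJ)/def2-SVP, comes to 13.9 kcal/mol at B3LYP-D3(BJ)/def2-SVP, 12.4 kcal/mol at B3LYP-D3(BJ)/def2-TZVP, 17.6 kcal/mol at PBE0-D3(BJ)/def2-SVP, 17.6 kcal/mol at ωB97X-D/6-311+G(d,p) and 19.4 kcal/mol at ωB97M-V/def2-TZVP.

How far does each of these stand from the level of the geometries? Here the three comparisons go one at a time. Set against B3LYP-D3(BJ)/def2-SVP, B3LYP-D3(BJ)/def2-TZVP//B3LYP-D3(BJ)/def2-SVP lowers the barrier, counted from the reactant at its lowest located minimum, by 1.5 kcal/mol, both in electronic energy in the gas phase. Next, set against B3LYP-D3(BJ)/def2-SVP, PBE0-D3(BJ)/def2-SVP//B3LYP-D3(BJ)/def2-SVP raises the barrier, counted from the reactant at its lowest located minimum, by 3.7 kcal/mol, both in electronic energy in the gas phase. Then, set against B3LYP-D3(BJ)/def2-SVP, ωB97X-D/6-311+G(d,p)//B3LYP-D3(BJ)/def2-SVP raises the barrier, counted from the reactant at its lowest located minimum, by 3.7 kcal/mol, both in electronic energy in the gas phase.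

What does a surrounding continuum do to the barrier? Two solvents remain to be asked about, each with two models. For acetonitrile, going from the gas phase to a conductor-like polarizable continuum model of acetonitrile at B3LYP-D3(BJ)/def2-SVP, in electronic energy, moves the barrier, counted from the reactant at its lowest located minimum, by 0.4 kcal/mol, which counts as about the same, and going from the gas phase to the SMD (solvation model based on density) continuum model of acetonitrile at B3LYP-D3(BJ)/def2-SVP, in electronic energy, moves the barrier, counted from the reactant at its lowest located minimum, by 0.3 kcal/mol, which counts as about the same. For toluene, going from the gas phase to a conductor-like polarizable continuum model of toluene at B3LYP-D3(BJ)/def2-SVP, in electronic energy, moves the barrier, counted from the reactant at its lowest located minimum, by 0.2 kcal/mol, which counts as about the same, and going from the gas phase to the SMD (solvation model based on density) continuum model of toluene at B3LYP-D3(BJ)/def2-SVP, in electronic energy, moves the barrier, counted from the reactant at its lowest located minimum, by 0.2 kcal/mol, which counts as about the same.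

Where does the step lead once the bridge has gone?

The step has a reaction energy of -54.1 kcal/mol in electronic energy between the minima at the two ends of the path at B3LYP-D3(BJ)/def2-SVP in the gas phase.

It also has a reaction energy of -48.0 kcal/mol in electronic energy between the minima at the two ends of the path at ωB97M-V/def2-TZVP//B3LYP-D3(BJ)/def2-SVP in the gas phase.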